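In `CC(C)(C(F)(F)F)[C:1]#[CH:2].C[BH:4]C>>CC(C)(C(F)(F)F)/[CH:1]=[CH:2]/[B:4](C)C`, which of the bonds C2-B4, C1-H4 and B4-H4 are made, which is broken, and what stands at the reacting atoms? The step drawn here, read from left to right, is a hydroboration of an alkyne by a free monomeric borane, boron and hydrogen adding to one side over four centres. Two bonds form, C2-B4 and C1-H4, and one breaks, B4-H4. On the left stand two molecules. One of them, `[CH:2]#[C:1]C(C)(C)C(F)(F)F`, is a terminal alkyne with its triple bond between C1 and C2. C2 is the open end of that alkyne and bears a single hydrogen. C1 bears a quaternary carbon, itself substituted by two methyl groups and a trifluoromethyl group. The other, `C[BH:4]C`, is dimethylborane, whose boron atom B4 holds the hydrogen H4 that is transferred. On the right stands one molecule, `C[B:4](C)/[CH:2]=[CH:1]/C(C)(C)C(F)(F)F`, an alkenylborane. Boron ends up on the open end of the alkyne, C2, and H4 on the carbon next to the quaternary centre, C1. C2-C1, a triple bond in the alkyne, is a double bond in this product. Across that double bond, as drawn, B4 and H4 are cis, and B4 and the quaternary carbon are trans. In this class two molecules become one; energies, geometries and harmonic frequencies alike come from B3LYP-D3(BJ)/def2-SVP, gas phase; both reaction energies are differences between the separate, relaxed molecules of the two sides, product side less reactant side; 298.15 K, every species an ideal gas at 1 atm. This step's reaction energy is -55.7 kcal/mol in electronic energy and -40.0 kcal/mol in free energy: a correction of +15.7 kcal/mol. By itself the entropy term is +11.7 kcal/mol: of two molecules' translation and rotation only one molecule's is left in the product; the remaining +4.0 kcal/mol of the correction comes from zero-point energy and thermal enthalpy. Leaving the class aside and counting all 22,021 computed steps in which two molecules become one, none larger than 28 non-hydrogen atoms, around a median of +18.1 kcal/mol, four in five of the corrections lie from +16.1 kcal/mol to +19.7 kcal/mol; without a class to go by, the estimate is the electronic reaction energy plus 18.1 kcal/mol, give or take 2.0 kcal/mol. That margin comes from the classes counted, most of them cycloadditions, and does not hold for every class: many steps that join two molecules add only about 15 kcal/mol. Within the class, over 104 counted steps, the correction has its median at +15.4 kcal/mol; +13.8 kcal/mol to +16.6 kcal/mol holds four of five; this step lies inside that range. With the class known, add 15.4 kcal/mol to a further step's electronic reaction energy to get the one in free energy, with a margin of 1.6 kcal/mol, as far as that range reaches from the median; such a margin covers the correction alone and says nothing of how accurate either reaction energy is. The coarser rule, worked on this step, gives -37.6 kcal/mol where the calculation has -40.0 kcal/mol: 2.4 kcal/mol apart, outside the coarser rule's margin of 2.0 kcal/mol. The class's rule on this step: -55.7 kcal/mol plus 15.4 kcal/mol gives -40.3 kcal/mol, 0.3 kcal/mol from the computed -40.0 kcal/mol, inside the class's margin of 1.6 kcal/mol; on this step the class's rule is the closer of the two.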